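Take the two molecules one at a time, and look first at what sits on the atoms that will react. In `c1ccc([N-:8][N+:3]#[CH:9])cc1`, a phenyl ring sits on N8, which carries the formal negative charge. N8 is bonded to N3, which carries the positive charge, and N3 has a triple bond to C9, a carbon bearing one hydrogen. In `CC(=O)O[CH:7]=[CH2:2]`, C7 carries the oxygen of the acetate group, and its double-bond partner C2 is a plain methylene end. Now write the step out: `c1ccc([N-:8][N+:3]#[CH:9])cc1.CC(=O)O[CH:7]=[CH2:2]>>CC(=O)O[C@H:7]1[CH:9]=[N:3][N:8](c2ccccc2)[CH2:2]1`.

As drawn, from left to right, this step is a 1,3-dipolar cycloaddition of a nitrile imine to an alkene.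

What changes? C9-C7 forms and N8-C2 forms, so a ring closes through C7, C9, N3, N8 and C2. C7-C2 drops to a single bond, and C9-N3 is drawn triple on the left and double on the right. At the saddle point the reacting atoms form a ring of five atoms.

Where do the structures come from? The saddle point and the minima on both sides were optimised at B3LYP-D3(BJ)/def2-SVP in gas phase, and each other level you will meet today is a single point on those structures. So you have two questions to keep in mind. How high is the barrier at each level? And how large is the reaction energy at each level?

What follows is electronic energy at B3LYP-D3(BJ)/def2-SVP in the gas phase, with each barrier counted from the separated molecules, wherever nothing else is named. For the climb to the saddle point, the calculation gives a barrier of 3.7 kcal/mol at B3LYP-D3(BJ)/def2-SVP in the gas phase, in electronic energy, above the separated molecules. For the whole step, you get a -63.2 kcal/mol reaction energy at B3LYP-D3(BJ)/def2-SVP in the gas phase, in electronic energy, between the separate, relaxed molecules of the two sides.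

Which level comes next? Take B3LYP/def2-SVP, whose name differs from the geometry's own level by the dispersion term. Its climb comes out as a barrier of 10.5 kcal/mol at B3LYP/def2-SVP//B3LYP-D3(BJ)/def2-SVP in the gas phase, in electronic energy, above the separated molecules. For the whole step, this calculation has a -56.8 kcal/mol reaction energy at B3LYP/def2-SVP//B3LYP-D3(BJ)/def2-SVP in the gas phase, in electronic energy, between the separate, relaxed molecules of the two sides. At B3LYP-D3(BJ)/def2-SVP, in electronic energy, the D3(BJ) dispersion term lowers the barrier, counted from the separated molecules, by 6.8 kcal/mol.

Stay with the same basis set and change the name in front of it. On the optimised structures, the saddle point stands at a barrier of 6.6 kcal/mol at ωB97X-D/def2-SVP//B3LYP-D3(BJ)/def2-SVP in the gas phase, in electronic energy, above the separated molecules. The two sides of the step are separated by a -72.2 kcal/mol reaction energy at ωB97X-D/def2-SVP//B3LYP-D3(BJ)/def2-SVP in the gas phase, in electronic energy, between the separate, relaxed molecules of the two sides. From B3LYP-D3(BJ)/def2-SVP to ωB97X-D/def2-SVP//B3LYP-D3(BJ)/def2-SVP the barrier, counted from the separated molecules, rises by 2.9 kcal/mol; both barriers are in electronic energy in the gas phase.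

One level remains, and it changes the basis set as well. What does it give you for the climb? You find a barrier of 4.8 kcal/mol at PBE0-D3(BJ)/def2-TZVP//B3LYP-D3(BJ)/def2-SVP in the gas phase, in electronic energy, above the separated molecules. The whole step comes to a -67.5 kcal/mol reaction energy at PBE0-D3(BJ)/def2-TZVP//B3LYP-D3(BJ)/def2-SVP in the gas phase, in electronic energy, between the separate, relaxed molecules of the two sides. From B3LYP-D3(BJ)/def2-SVP to PBE0-D3(BJ)/def2-TZVP//B3LYP-D3(BJ)/def2-SVP the barrier, counted from the separated molecules, rises by 1.1 kcal/mol; both barriers are in electronic energy in the gas phase.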